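At the reactant end of the path, before any bond has started to change, there are two separate molecules, and no bond joins them. The step as drawn is `[CH:7]#[N+:4][CH2-:1].C[C:8](C)=[CH:2]C#N>>C[C:8]1(C)[CH:7]=[N:4][CH2:1][C@@H:2]1C#N`. The step drawn here, read from left to right, is a 1,3-dipolar cycloaddition of a nitrile ylide to an alkene.

What is the first of the two molecules? It is the nitrile ylide `[CH:7]#[N+:4][CH2-:1]`, a chain of carbon, nitrogen and carbon: C7, N4 and C1. C7 carries one hydrogen and is tied to N4 by a triple bond. N4 bears the formal positive charge and is joined to C1 by a single bond. C1 is a methylene end with two hydrogens, and it bears the formal negative charge. Neither end of the chain carries any group apart from its hydrogens.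

And the second molecule? It is the alkene `C[C:8](C)=[CH:2]C#N`, with its double bond between C8 and C2. C8 carries two methyl groups and no hydrogen. C2 carries one hydrogen and a cyano group. The reacting carbons of the alkene are therefore substituted differently as drawn: both methyl groups stand on one of them, the cyano group on the other.

Which atoms of the two molecules meet? The product `C[C:8]1(C)[CH:7]=[N:4][CH2:1][C@@H:2]1C#N` settles that. C7-C8 forms, and this new bond links the end of the ylide with one hydrogen to the alkene carbon with the two methyl groups. C1-C2 forms, and this new bond links the methylene end to the alkene carbon with the cyano group. Two bonds form and none breaks. C8-C2 drops to a single bond.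

What does the product look like? It is a five-membered ring of four carbons and one nitrogen. Going round from the nitrogen, N4 is tied to C7 by a double bond, and C7 still carries its one hydrogen. C8 comes next, now a ring carbon with its two methyl groups. C2 keeps its hydrogen and its cyano group, and it is drawn as a stereocentre. C1 closes the ring with its two hydrogens, and N4 stands singly bonded to C1 in both drawings. The product as drawn has no formal charges.

Energies are electronic, at B3LYP-D3(BJ)/def2-SVP in the gas phase, counted from the complex of the two partners; how far a bond has come means the share made of its change in Wiberg bond order between the path's two ends. The step has a barrier of 9.3 kcal/mol and a reaction energy of -57.3 kcal/mol. The saddle point in numbers: C7-C8 2.24 Å (bond order 0.30) and C1-C2 2.64 Å (bond order 0.18).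

25%: so far, on the mean, the two forming bonds have come at the saddle point; over 166 steps of the class, computed alike, the median is 23%, and the middle eight tenths run from 17% to 27%: this step lies inside that span. Halved at the median of their reaction energies, -61.9 kcal/mol, these steps show a median of 22% at the saddle points of the more downhill half and of 24% in the other half: in this class the bonds have come less far at the saddle points of the more downhill steps; this step is of the less downhill half. Three classes computed alike, in the order of their median reaction energies, each with that median and with the median of how far the bonds have come at its saddle points: this step's own class, 166 steps: -61.9 kcal/mol, 23%; 43 steps of the kind a 4 pi electrocyclic ring closure of a pentadienyl cation: -19.5 kcal/mol, 29%; 44 steps of the kind a loss of carbon dioxide from a 1,3,4-oxathiazol-2-one to a nitrile sulfide: +8.6 kcal/mol, 62%. A next step of this step's class has 6 points to allow for around the class's median: eight of ten or more of its steps keep within that; less far the more downhill that next step is. B3LYP-D3(BJ)/def2-SVP puts this step's reaction energy too high: on the same geometries ωB97M-V/def2-TZVP gives -65.9 kcal/mol. At ωB97M-V/def2-TZVP the median reaction energy for this step's class would be about -70 kcal/mol in place of -61.9 kcal/mol. At ωB97M-V/def2-TZVP the median reaction energy for the loss of carbon dioxide from a 1,3,4-oxathiazol-2-one to a nitrile sulfide would be about +18 kcal/mol in place of +8.6 kcal/mol.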